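In `C[C@@H:6](O)[N@@H+:3](C)[O-:2]>>C[CH:6](O)[O:2][NH:3]C`, the carbon C6 carries a methyl group, a hydroxyl group and one hydrogen, and its fourth bond runs to the nitrogen N3, which in turn carries a methyl group, one hydrogen and the oxygen O2. The bonds that change in this step: a carbon-oxygen bond forms and a carbon-nitrogen bond breaks; the members of its class, steps that start from one molecule, drawn from a public data set and recomputed here, share this pattern. The class takes in which changing bonds share an atom and leaves out all else in a structure; in size the members go up to 10 non-hydrogen atoms. The reactant is a single open-chain molecule of six non-hydrogen atoms, and the three reacting atoms lie in the chain C6, N3, O2, with N3 in the middle and O2 a terminal atom bearing only its bond to N3. Two formal charges sit on neighbouring atoms: N3, with four bonds, is positive, and O2, with one bond, is negative, which leaves the molecule neutral overall. C6 is the atom that the two changing bonds share, and it is a stereocentre as drawn, as is N3, each with four different groups. C6-N3 breaks and C6-O2 forms in the same step, which moves C6 from the nitrogen onto the oxygen attached to it. What is new in the product is the link from C6 to O2: O2 now stands between C6 and N3 with no formal charge, C6 bears two oxygens, and N3, neutral, has three bonds. The drawing of the product carries no stereo mark at C6 or N3. The geometries come from B3LYP-D3(BJ)/def2-SVP; the barriers, electronic energies in the gas phase, count from the minimum at the reactant end of the path. At B3LYP-D3(BJ)/def2-SVP this step's barrier is 51.7 kcal/mol, at ωB97M-V/def2-TZVP 53.9 kcal/mol: a move by +2.2 kcal/mol. That move has a median of +0.6 kcal/mol in its class (145 steps computed alike) and runs from -2.4 kcal/mol to +2.8 kcal/mol in eight of ten: this step lies inside that span. The class's median move, +0.6 kcal/mol, is smaller than the allowance, so it is the allowance that counts; for a next step of this class computed alike, add the class's median to its barrier at B3LYP-D3(BJ)/def2-SVP and allow 3.0 kcal/mol either way for the barrier at ωB97M-V/def2-TZVP: the sum lay that near in eight of ten or more of the steps counted. Taken as it is, this step's barrier at B3LYP-D3(BJ)/def2-SVP misses the one at ωB97M-V/def2-TZVP by 2.2 kcal/mol; with the median added it reads 52.3 kcal/mol and misses by 1.6 kcal/mol: within the allowance. This step belongs to the 145 steps counted.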